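`C[N:3]=[N+:8]=[N-:4].CC[C:2](C)=[CH2:6]>>CC[C@:2]1(C)[N:3](C)[N:8]=[N:4][CH2:6]1`

`C=C[N:3]=[N+:8]=[N-:4].CC[C:2](C)=[CH2:6]>>C=C[N:3]1[N:8]=[N:4][CH2:6][C@:2]1(C)CC`

Each of the two reactions drawn here, read from left to right, is a 1,3-dipolar cycloaddition of an azide to an alkene.

The single change between the two structures is the group on N3: the methyl member carries a methyl group on that nitrogen, and the vinyl member carries a vinyl group, bound through one of its two carbons. In each member the azide is a chain of three nitrogens, N3, N8 and N4, with the formal positive charge on N8 in the middle of the chain and the formal negative charge on the terminal N4. The alkene partner is the same in both members: C2 bears a methyl group and an ethyl group, and C6 is the methylene end joined to C2 by the double bond. Two bonds form, N3-C2 and N4-C6. C2-C6 drops to a single bond, and N3-N8 drops to a single bond. The changed group stands on a reacting atom: N3 is one end of the new N3-C2 bond. Each product is a triazoline, a ring of five atoms running N3, N8, N4, C6, C2, with a double bond drawn between N8 and N4. In each product N3 keeps its methyl or vinyl group, and C2 keeps its methyl and ethyl groups.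

Both kinds of energy rest on the geometries computed at B3LYP-D3(BJ)/def2-SVP, and the harmonic frequencies are computed there too; gaps of 1.0 kcal/mol or less are left uncalled; the barriers are told at B3LYP-D3(BJ)/def2-SVP, in the gas phase, all of them; for either member a barrier is the height above the separated molecules; for the free energies every molecule counts as an ideal gas at 1 atm and 298.15 K; from two separated molecules a barrier in free energy also counts the free motion that is lost when the two move as one at the saddle point, which the electronic energy leaves out.

For the methyl member the barrier in electronic energy is 14.6 kcal/mol, for the vinyl member it is 13.6 kcal/mol; the gap, 1.0 kcal/mol, is too close to call.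

In free energy one finds a barrier of 27.8 kcal/mol for the methyl member and of 25.7 kcal/mol for the vinyl member, a gap of 2.1 kcal/mol with the vinyl member as the lower.

The methyl member's barrier moves by +13.2 kcal/mol from electronic energy to free energy, the vinyl member's by +12.1 kcal/mol: the gap (the vinyl member's barrier less the methyl member's) goes from -1.0 kcal/mol to -2.1 kcal/mol and so moves by 1.1 kcal/mol.

For the 490 pairs counted in this class, which 505 reactions make up, barriers move by 13.8 kcal/mol in the median, gaps by 0.5 kcal/mol, each taken without its sign; in eight of ten pairs the gap moves by 1.0 kcal/mol at most; 278 of the pairs have a gap that is called in electronic energy: in free energy the order is kept in 222 of these, turned round in none and too close to call in 56; this pair is among those counted.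

If a further pair of this class is in question, what the gap is in electronic energy serves as the estimate in free energy, and 1.0 kcal/mol is what eight of ten keep within; a single barrier is another matter: its median move, 13.8 kcal/mol, is at least twice the gap's, 0.5 kcal/mol; the 1.0 kcal/mol comes from the spread of the gaps' moves and holds nothing of the error of the harmonic treatment.

Here the gap moves by 1.1 kcal/mol and so lies beyond the 1.0 kcal/mol that eight of ten keep; and an order that cannot be called in electronic energy is called in free energy: the lower barrier is the vinyl member's.

How often such an estimate holds was counted on some computed cases of the class; for further cases it may hold less often.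

With the geometries unchanged, a better level, ωB97M-V/def2-TZVP, gives electronic barriers of 20.9 kcal/mol for the methyl member and 20.6 kcal/mol for the vinyl member.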